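`C[C:9](F)=[CH2:7].Clc1ccc([C:10](=[O:8])[O:3][OH:6])cc1>>C[C@:9]1(F)[CH2:7][O:6]1.Clc1ccc([C:10]([OH:8])=[O:3])cc1`

`C[C:9](C)=[CH2:7].Clc1ccc([C:10](=[O:8])[O:3][OH:6])cc1>>C[C:9]1(C)[CH2:7][O:6]1.Clc1ccc([C:10]([OH:8])=[O:3])cc1`

The two reactions shown share their class: either one, taken from left to right as drawn, is an epoxidation of an alkene by a peracid (the Prilezhaev reaction).

The single change between the two structures stands at C9: the fluoro member carries a fluorine atom there, and the methyl member carries a methyl group in its place. The left-hand side of each reaction holds two molecules. One is an alkene, with its double bond between the methylene end C7 and C9. The other is the peracid, in which C10 bears a para-chlorophenyl ring and a chain of O3, O6 and H6 runs from C10. The right-hand side also holds two molecules: an epoxide, a three-membered ring of C7, C9 and O6, and a carboxylic acid, in which the former H6 now sits on O8. Both reactions make the same bond changes. Three new bonds appear on the right-hand side: C7-O6, C9-O6 and H6-O8 form. Two bonds of the left-hand side are gone: O6-H6 and O6-O3 break. C7-C9 drops to a single bond, C10-O8 drops to a single bond, and O3-C10 rises to a double bond. On each side the changed group is bonded directly to C9, an atom whose bonds change: an alkene carbon on the left-hand side, a ring carbon of the epoxide on the right-hand side.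

For both members the reaction energy is taken between the separate, relaxed molecules of the two sides, right-hand side less left-hand side; a difference of 1.0 kcal/mol or less is too close to call; above that, the lower reaction energy is the more negative or less positive one; only the level changes; the reaction energies stay electronic and in the gas phase; the structures of reactants and products were optimised once, at B3LYP-D3(BJ)/def2-SVP, and both levels use them.

The fluoro member has a reaction energy of -52.4 kcal/mol at B3LYP-D3(BJ)/def2-SVP, the methyl member one of -50.0 kcal/mol: the fluoro member is lower in reaction energy by 2.4 kcal/mol.

At ωB97M-V/def2-TZVP the reaction energy of the fluoro member is -54.1 kcal/mol and that of the methyl member -52.0 kcal/mol: a difference of 2.1 kcal/mol, and the fluoro member lies lower.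

The methyl member's reaction energy less the fluoro member's equals the energy of an exchange on paper, in which the methyl member's reaction runs forwards and the fluoro member's backwards.

Between B3LYP-D3(BJ)/def2-SVP and ωB97M-V/def2-TZVP the shifts in reaction energy are -1.7 kcal/mol for the fluoro member, -2.0 kcal/mol for the methyl member; the difference between the two changes by 0.3 kcal/mol, from +2.4 kcal/mol to +2.1 kcal/mol.

Within the class (570 counted pairs from 412 reactions), by size, reaction energies shift by 1.8 kcal/mol in the median and differences change by 0.2 kcal/mol; eight in ten differences change by no more than 0.5 kcal/mol; of 314 pairs with a lower member at B3LYP-D3(BJ)/def2-SVP, that member is still the lower at ωB97M-V/def2-TZVP in 289, the other one in none, and the call is too close in 25; that count includes this pair.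

In the case of one more pair from this class, estimate the difference at ωB97M-V/def2-TZVP by the one at B3LYP-D3(BJ)/def2-SVP; eight times out of ten the two lie within 0.5 kcal/mol; in 289 of the 314 ranked pairs the lower member stays the same; for a single reaction energy the median shift is 1.8 kcal/mol, two times the difference's 0.2 kcal/mol or more; the accuracy of either level is not what these counts test.

The rule, applied to this pair, misses by 0.3 kcal/mol, within the 0.5 kcal/mol allowed; and the fluoro member keeps the lower reaction energy from B3LYP-D3(BJ)/def2-SVP to ωB97M-V/def2-TZVP.

How often such an estimate holds was counted on some computed cases of the class; for further cases it may hold less often.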